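Start with the drawing. The first molecule is `C[C:1]#[N+:2][S-:7]`: a methyl group sits on C1, C1 is joined to N2 by a triple bond as drawn, and N2 carries the terminal sulfur S7. The formal charges as drawn are plus on N2 and minus on S7. The second molecule is `CCO[CH:5]=[C:8](C)C`. C5 and C8 share the double bond. C5 carries one hydrogen and the ethoxy oxygen, and C8 carries two methyl groups and no hydrogen. The two alkene carbons are therefore differently dressed, and that is what makes this a fork at all.

C1 and S7 are the two ends of the first molecule, with N2 in the middle, and each end has to find an alkene carbon. There are two ways to match them. Either way the product has a five-membered ring of sulfur, nitrogen and three carbons. In both, C1-N2 drops to a double bond and C5-C8 drops to a single bond. The methyl-bearing carbon at sulfur path is `C[C:1]#[N+:2][S-:7].CCO[CH:5]=[C:8](C)C>>CCO[C@@H:5]1[C:1](C)=[N:2][S:7][C:8]1(C)C`: C1-C5 forms and S7-C8 forms, and C8 with its two methyl groups ends up on S7. The methyl-bearing carbon at carbon path is `C[C:1]#[N+:2][S-:7].CCO[CH:5]=[C:8](C)C>>CCO[C@@H:5]1[S:7][N:2]=[C:1](C)[C:8]1(C)C`: C1-C8 forms and S7-C5 forms, and C5 ends up carrying both the ethoxy oxygen and S7.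

The forecaster reasoned that the ethoxy oxygen would push density onto C8. It reasoned that C5 could carry positive charge comfortably beside that oxygen. To the forecaster, C1 was the electrophilic end of the first molecule and S7 the nucleophilic end. The forecaster expected that C1 would reach for C8 while sulfur would close onto C5. The opposite pairing would put C1 on the oxygen-bearing C5, and it would send sulfur to the carbon with the two methyl groups. Charge in that approach would sit on a tertiary carbon and not beside oxygen. The methyl group on C1 should cost something on arrival at C8, but the forecaster judged that this would eat into the electronic preference without reversing it. The forecaster expected that the methyl-bearing carbon at carbon path would have the lower barrier, and it guessed a size for the gap.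

A convention before any energy appears: energies are given in electronic energy at ωB97M-V/def2-TZVP//B3LYP-D3(BJ)/def2-SVP in the gas phase, unless something else is named, and a barrier is counted from the separated molecules. The blind forecast that the methyl-bearing carbon at carbon path would have the lower barrier holds: the barrier in electronic energy above the separated molecules at ωB97M-V/def2-TZVP//B3LYP-D3(BJ)/def2-SVP in the gas phase on the methyl-bearing carbon at sulfur path, 14.7 kcal/mol, is higher than that on the methyl-bearing carbon at carbon path, 11.2 kcal/mol. On the size of the gap, the blind forecast of 3.0 kcal/mol for the gap by which the methyl-bearing carbon at carbon path would lie below the other, both barriers taken in electronic energy above the separated molecules at ωB97M-V/def2-TZVP//B3LYP-D3(BJ)/def2-SVP in the gas phase, came out 0.5 kcal/mol too small, which counts as a hit. The methyl-bearing carbon at carbon path is favoured over the methyl-bearing carbon at sulfur path, of the paths computed, and the barrier in electronic energy above the separated molecules at ωB97M-V/def2-TZVP//B3LYP-D3(BJ)/def2-SVP in the gas phase of the methyl-bearing carbon at sulfur path lies 3.5 kcal/mol above that of the methyl-bearing carbon at carbon path.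

Now to what the two saddle points look like in terms of the forming bonds. For these notes, by bond order is meant the Wiberg bond order in the IAO basis, at B3LYP-D3(BJ)/def2-SVP. On where they sit along the path, the transition state is early in both paths. Bond by bond, C1-C5 has covered 33% of the way to its product bond order at the transition state of the methyl-bearing carbon at sulfur path, and S7-C8 has covered 26% of the way to its product bond order. The two forming bonds have made 30% of their change in bond order on average, and the same structure has a synchronicity of 0.89 at the transition state of the methyl-bearing carbon at sulfur path.

The rival structure has its own pair of forming bonds: C1-C8 has covered 33% of the way to its product bond order at the transition state of the methyl-bearing carbon at carbon path, and S7-C5 has covered 21% of the way to its product bond order. The two forming bonds have made 27% of their change in bond order on average, and this structure has a synchronicity of 0.79 at the transition state of the methyl-bearing carbon at carbon path.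

Side by side, the mean share of their change in bond order that the two forming bonds have made at the transition state of the methyl-bearing carbon at carbon path, 27%, and that at the transition state of the methyl-bearing carbon at sulfur path, 30%, are about the same. Then the synchronicity: the synchronicity at the transition state of the methyl-bearing carbon at carbon path, 0.79, is smaller than that at the transition state of the methyl-bearing carbon at sulfur path, 0.89.

At the product end of the two paths, the reaction energy in electronic energy between the separate, relaxed molecules of the two sides at ωB97M-V/def2-TZVP//B3LYP-D3(BJ)/def2-SVP in the gas phase on the methyl-bearing carbon at carbon path, -50.2 kcal/mol, is lower than that on the methyl-bearing carbon at sulfur path, -47.2 kcal/mol. A last pair of barriers for these notes: the barrier in electronic energy above the separated molecules at B3LYP-D3(BJ)/def2-SVP in the gas phase on the methyl-bearing carbon at carbon path, 5.3 kcal/mol, is lower than that on the methyl-bearing carbon at sulfur path, 9.8 kcal/mol.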